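`Clc1ccccc1[C:2]#[N+:9][O-:7].FC(F)(F)[C:8]#[CH:4]`

One position varies in this series: the group on C2, which is 2-chlorophenyl, 4-fluorophenyl, isopropyl or 3-fluorophenyl from member to member. The partner is the same molecule throughout, `[CH:4]#[C:8]C(F)(F)F`, with the trifluoromethyl group on C8, a hydrogen on C4 and a triple bond between these two carbons. The 2-chlorophenyl member serves to read the reaction as drawn: `Clc1ccccc1[C:2]#[N+:9][O-:7].FC(F)(F)[C:8]#[CH:4]>>FC(F)(F)[c:8]1[c:2](-c2ccccc2Cl)[n:9][o:7][cH:4]1`. The reactant `Clc1ccccc1[C:2]#[N+:9][O-:7]` contains the chain C2, N9, O7. C2 is joined to N9 by a triple bond, N9 is drawn with a plus sign, O7 with a minus sign, and the varied group stands on C2. Both ends of this chain react: two bonds form, C2-C8 and O7-C4. Nothing leaves, and every atom of the two reactants stands in the product. The product holds a ring of five atoms, which run C2, N9, O7, C4, C8 and back to C2. N9 belongs to this ring and takes part in neither new bond. The trifluoromethyl group ends up on C8, which is bonded to C2, and C4 keeps its hydrogen and is bonded to O7. The same atoms meet in each member, as the products `Fc1ccc(-c2nocc2C(F)(F)F)cc1`, `CC(C)c1nocc1C(F)(F)F` and `Fc1cccc(-c2nocc2C(F)(F)F)c1` show. At the transition state the reacting atoms likewise form a ring of five atoms in all four members.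

What differs is attached to C2 and belongs to none of the reacting atoms. In each member a single carbon of the varied group is bonded to C2. Three members, those with the reactants `[O-:7][N+:9]#[C:2]c1ccccc1Cl`, `[O-:7][N+:9]#[C:2]c1ccc(F)cc1` and `[O-:7][N+:9]#[C:2]c1cccc(F)c1`, carry a benzene ring there, and each of these rings bears one halogen. In the 2-chlorophenyl member chlorine stands on the ring carbon next to the one bonded to C2. In the 3-fluorophenyl member fluorine stands with one ring carbon between it and the carbon bonded to C2. In the 4-fluorophenyl member fluorine stands opposite that carbon, across the ring. The fourth reactant, `CC(C)[C:2]#[N+:9][O-:7]`, has no ring on C2: its isopropyl group is joined through a carbon that carries two methyl groups and one hydrogen. As drawn, then, the series holds one group of three benzene-ring members, told apart by the halogen and its place, and the isopropyl member on its own.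

How high is the barrier of each member? Does a change of the halogen and its place on the ring go with a change in the barrier, and what happens on passing from a benzene ring to the isopropyl group? Which other quantity differs from member to member?

What follows is electronic energy at ωB97M-V/def2-TZVP on geometries from B3LYP-D3(BJ)/def2-SVP in the gas phase, with each barrier counted from the separated molecules, wherever nothing else is named. For two of the benzene-ring members, the barrier in electronic energy above the separated molecules at ωB97M-V/def2-TZVP//B3LYP-D3(BJ)/def2-SVP in the gas phase for the 2-chlorophenyl member, 10.5 kcal/mol, and that for the 4-fluorophenyl member, 10.5 kcal/mol, are about the same. Passing to the remaining two, the barrier in electronic energy above the separated molecules at ωB97M-V/def2-TZVP//B3LYP-D3(BJ)/def2-SVP in the gas phase for the 3-fluorophenyl member, 11.0 kcal/mol, is higher than that for the isopropyl member, 9.5 kcal/mol. Over the four, the calculation finds a range of 1.5 kcal/mol between the lowest and the highest value of the barrier in electronic energy above the separated molecules at ωB97M-V/def2-TZVP//B3LYP-D3(BJ)/def2-SVP in the gas phase in the series.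

In each member two molecules become one and a ring closes. How does the reaction energy run from member to member? In rising order of the reaction energy in electronic energy between the separate, relaxed molecules of the two sides at ωB97M-V/def2-TZVP//B3LYP-D3(BJ)/def2-SVP in the gas phase: the isopropyl member, -89.6 kcal/mol, and the 4-fluorophenyl member, -88.9 kcal/mol, and the 3-fluorophenyl member, -88.8 kcal/mol, about the same; the 2-chlorophenyl member, -87.2 kcal/mol.

The geometry at the transition state comes next. The charges are IAO charges and the bond orders are of Wiberg's kind, in the IAO basis, at B3LYP-D3(BJ)/def2-SVP. Where on the path from the reactants to the product does this point lie? The transition state is early in all four members. How long are the two new bonds at this point? The optimised structures have C2-C8 at 2.28 Å and O7-C4 at 2.21 Å at the transition state of the 2-chlorophenyl member, next to C2-C8 at 2.29 Å and O7-C4 at 2.20 Å at the transition state of the 4-fluorophenyl member. The two remaining members have C2-C8 at 2.29 Å and O7-C4 at 2.22 Å at the transition state of the isopropyl member and C2-C8 at 2.28 Å and O7-C4 at 2.20 Å at the transition state of the 3-fluorophenyl member. Has one of the two new bonds come further than the other in any member? At the transition state of the 2-chlorophenyl member, O7-C4 and C2-C8 are about equally far along, and O7-C4 and C2-C8 are about equally far along at the transition state of the 4-fluorophenyl member. At the transition state of the isopropyl member, C2-C8 and O7-C4 are about equally far along, and O7-C4 and C2-C8 are about equally far along at the transition state of the 3-fluorophenyl member.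

One quantity remains, the charge on the reacting atoms at this point, and the contrast to look at is that between a benzene ring and the isopropyl group on C2. One benzene-ring member gives 0.04 e on C2 at the transition state of the 2-chlorophenyl member, -0.29 e on O7 and -0.14 e on C8. With the isopropyl group on C2, the same atoms carry 0.04 e on C2 at the transition state of the isopropyl member, -0.30 e on O7 and -0.15 e on C8.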